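Which bonds change in the step `CCC(=O)[N-:6][N+:3](C)=[CH2:2].C[Se][CH:9]=[CH2:7]>>CCC(=O)[N:6]1[N:3](C)[CH2:2][CH2:7][C@H:9]1[Se]C`, and how high is its barrier? On the left, `CCC(=O)[N-:6][N+:3](C)=[CH2:2]` carries a methyl group on N3 and a propanoyl group on N6, and C2 is a methylene carbon double-bonded to N3. The positive formal charge stands on N3 and the negative one on N6, the nitrogen attached to the carbonyl carbon. Its partner `C[Se][CH:9]=[CH2:7]` has a methylseleno group on C9, and C7, the other alkene carbon, is a methylene end with hydrogens only. As drawn, from left to right, this step is a 1,3-dipolar cycloaddition of an azomethine imine to an alkene. The outer atoms of the chain C2, N3, N6 meet the two alkene carbons: C2 bonds to the methylene end C7, and N6 bonds to C9, the carbon with the methylseleno group. C2 and N6 are joined through N3, and C7 and C9 are neighbours, so the two new bonds, C2-C7 and N6-C9, close a ring. C2-N3 drops to a single bond, and C7-C9 drops to a single bond. The product `CCC(=O)[N:6]1[C@H:9]([Se]C)[CH2:7][CH2:2][N:3]1C` is a neutral five-membered ring in which C2 and C7 are both methylene carbons and C9, a new stereocentre, bears the methylseleno group, one hydrogen and N6. In this class two molecules meet at the saddle point; level, geometries and harmonic frequencies: B3LYP-D3(BJ)/def2-SVP; ideal gases, 298.15 K, 1 atm each; barriers count from the separated molecules. This step's numbers are for its exo transition state. A free energy of activation holds more than the electronic barrier: the changes in zero-point energy and thermal enthalpy, and the entropy change times minus the temperature. This step's barrier is 6.6 kcal/mol in electronic energy and 20.3 kcal/mol in free energy: a correction of +13.7 kcal/mol. The entropy term alone comes to +12.8 kcal/mol: at the saddle point two molecules move as one unit, and free motion has turned into vibration. A median correction of +15.1 kcal/mol comes from 339 counted steps of the class; the range +14.2 kcal/mol to +16.0 kcal/mol covers four of five; the step told here lies under that range. With only the electronic barrier of a further step in hand: add 15.1 kcal/mol, keep 0.9 kcal/mol as margin; at least four of five counted steps lay inside. Here: 21.7 kcal/mol by the sum, 20.3 kcal/mol by the calculation: 1.4 kcal/mol apart, outside the margin.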